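`[H]/N=[CH:4]\[N:1]=[C:2](N)[NH2:7]`

Begin with the ring of four reacting atoms at the saddle point, C4, N1, C2 and N7, and find those atoms in the reaction as drawn: `[H]/N=[CH:4]\[N:1]=[C:2](N)[NH2:7]>>N[C:2]#[N:1].[H]/N=[CH:4]\[NH2:7]`. A class here gathers steps in which the same bonds change; in this step a carbon-nitrogen bond forms, two carbon-nitrogen bonds break and a carbon-nitrogen double bond becomes a triple bond; its fellow members are steps that start from one molecule, from a public data set, recomputed here. In the steps of one class the same bonds change and the same ones share an atom; the members have at most 9 non-hydrogen atoms.

What do you have at the start? One open-chain molecule, a guanidine that carries an iminomethyl group on one nitrogen. Read it along the chain. C2 is the guanidine carbon: it bears two amino groups, one of them N7, and a double bond to N1. N1 has no hydrogen, and its other bond is a single bond to C4. C4 bears one hydrogen and a double bond to an imine nitrogen with a hydrogen of its own.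

Which bonds change, then? You can read them off by tracing N7. C2-N7 breaks. N7-C4 forms at the carbon that holds N1, and C4-N1 breaks. And C2-N1? It rises from a double to a triple bond.

What comes out? Two molecules where you had one. The new triple bond gives cyanamide, with N1 as its terminal nitrogen and the remaining amino group on C2. The new bond at C4 gives formamidine, in which N7 is the amino group on C4, beside the imine.

In this class one molecule passes through the saddle point; level, geometries and harmonic frequencies: B3LYP-D3(BJ)/def2-SVP, gas phase; both barriers count from the minimum at the reactant end of the path. To the electronic barrier is added the change in zero-point energy, the energy that a molecule's vibrations keep even at absolute zero. This step's barrier: 79.1 kcal/mol in electronic energy, 76.7 kcal/mol with zero-point energy; the correction is -2.4 kcal/mol. The class is counted over 36 steps: their median correction is -2.2 kcal/mol, and four in five of them fall between -2.9 kcal/mol and -1.9 kcal/mol; the step told here lies inside that range. To estimate a further step of this class, take 2.2 kcal/mol off its electronic barrier and expect to be within 0.7 kcal/mol, as for at least four in five counted steps. On this step the rule predicts 76.9 kcal/mol, the calculation finds 76.7 kcal/mol, 0.2 kcal/mol away, inside the margin.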